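Which bonds have to go when `CC(=O)OCc1cccc(-[n:2]2[n:8][c:3](C)[o:1][c:6]2=O)c1>>CC(=O)OCc1cccc([N-:2][N+:8]#[C:3]C)c1.O=[C:6]=[O:1]` runs from left to right?

Two bonds have to break, C3-O1 and N2-C6, and no atom takes a new partner. As drawn, from left to right, this step is a loss of carbon dioxide from a 1,3,4-oxadiazol-2(3H)-one to a nitrile imine. Start with the reactant. Its five-membered ring runs N2, N8, C3, O1, C6 and closes back onto N2. C6 carries a carbonyl oxygen outside the ring, and its ring bond to O1 is a single bond. C3 carries a methyl group and is drawn with a double bond to N8. N2 carries a benzene ring, and that benzene ring bears an acetoxymethyl group in the meta position. N8 carries no substituent.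

Now look at the two products. Cutting C3-O1 and N2-C6 splits the ring into two pieces. One piece is C6 with O1 and the carbonyl oxygen, which make carbon dioxide, and in it C6-O1 rises to a double bond. The other piece is the open chain of N2, N8 and C3, in which C3-N8 rises to a triple bond. O1 is bonded to two carbons in the reactant, C3 and C6, and to C6 alone in carbon dioxide. N2 has three bonds in the reactant and two in the open chain, and it bears a formal negative charge there, while N8 bears a formal positive charge.

Each barrier stands above the reactant at its lowest located minimum; no structure was relaxed in a solvent model: each such model acts on the gas-phase geometries as they are; the level is B3LYP-D3(BJ)/def2-SVP throughout, and the kind of energy is electronic. This step's barrier stands at 53.3 kcal/mol in the gas phase and at 49.0 kcal/mol in a conductor-like polarizable continuum model of acetonitrile, a shift of -4.3 kcal/mol with the change of medium. Among the steps counted for the class, 111 in all, the shifts centre on a median of -4.0 kcal/mol, with eight of ten inside -5.4 kcal/mol to -2.7 kcal/mol; this step belongs to those counted and lies within that span. Where a further step of this class comes in, its barrier in the gas phase less 4.0 kcal/mol stands for the one in the conductor-like model of acetonitrile, plus or minus 1.4 kcal/mol, the span's greatest distance from the median; the margin is as wide as the shift scatters in the class and says nothing of a model's accuracy. With this step's own numbers the rule reads 53.3 kcal/mol less 4.0 kcal/mol, or 49.3 kcal/mol; in the conductor-like model of acetonitrile the calculation finds 49.0 kcal/mol, and that leaves 0.3 kcal/mol, inside the margin; had nothing been taken off, 4.3 kcal/mol would lie between the two.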